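`[CH:7]#[N+:8][S-:4].C[C:9](C)=[CH:6]C=O`

Two methyl groups sit on C9 of the alkene `C[C:9](C)=[CH:6]C=O`, and its neighbour C6 carries one hydrogen and a formyl group. The other molecule, `[CH:7]#[N+:8][S-:4]`, is a chain of three heavy atoms: C7 carries one hydrogen and is triple-bonded to N8, and N8 is bonded to S4. N8 bears a formal positive charge and S4 a formal negative charge. The reaction as drawn is `[CH:7]#[N+:8][S-:4].C[C:9](C)=[CH:6]C=O>>C[C:9]1(C)[S:4][N:8]=[CH:7][C@H:6]1C=O`.

Which atoms join? The chain has two ends, C7 and S4, and the alkene offers two carbons, C6 and C9, linked by a double bond. Each end of the chain meets one alkene carbon: in the product C7 is bonded to C6, and S4 is bonded to C9.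

What ring results? Counting round the product gives C9, S4, N8, C7 and C6, a five-membered ring in which sulfur and nitrogen are neighbours. The drawn product carries no formal charges. C9 keeps both methyl groups and now has S4 as a neighbour. C6 keeps the formyl group and is a stereocentre in the product.

Which bonds change? C7-C6 and S4-C9 are the new bonds, and both form in the same step. C6-C9 drops to a single bond, and C7-N8 drops to a double bond. The formyl group is drawn alike on both sides of the arrow.

What shape does the saddle point take? In the transition state of this step, the formyl group is s-trans to the reacting C6-C9 double bond.

What does it cost to reach that saddle point from the two partners?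

Each number in a solvent rests on single points at the gas-phase geometries, in electronic energy at B3LYP-D3(BJ)/def2-SVP, and is set against the gas phase; the barrier is counted from the complex of the two partners; up to 0.5 kcal/mol counts as about the same. The calculation gives this step a barrier of 13.7 kcal/mol in the gas phase. For acetonitrile, the conductor-like model lowers the barrier by 0.7 kcal/mol; SMD lowers it by 1.0 kcal/mol. For toluene, the conductor-like model lowers the barrier by 0.4 kcal/mol; SMD lowers it by 0.4 kcal/mol: both count as about the same as in the gas phase. Acetonitrile and toluene leave the barrier about where the other does, 0.3 kcal/mol apart, both in the conductor-like model.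

Charges are IAO charges. The labelled atoms are C7, N8 and S4 of the chain and C6 and C9 of the alkene; at them C7-C6 and S4-C9 form, C6-C9 drops to a single bond and C7-N8 drops to a double bond. At the transition state the labelled atoms bear 0.11 e less charge, signs aside, than at the reactant end of the path. In every 100 steps computed alike whose labelled atoms bear over 0.10 e less charge, signs aside, at the transition state, acetonitrile in the conductor-like model lowers the barrier in 30, raises it in 35 and leaves it about the same in 35: this step belongs to the 30 with the lower barrier; in SMD acetonitrile lowers this step's barrier.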